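In the diene `[CH2:6]=[C:4](/[C:3](Cl)=[CH:2]\[CH3:5])C(F)(F)F`, a chlorine atom sits on C3 and a trifluoromethyl group on C4, the two inner carbons of the chain, while the methyl carbon C5 is bonded to C2 and the methylene end C6 is doubly bonded to C4. The step as drawn is `FC(F)(F)[C:4](=[CH2:6])/[C:3](Cl)=[CH:2]\[CH3:5]>>FC(F)(F)/[C:4]([CH3:6])=[C:3](\Cl)[CH:2]=[CH2:5]`. The step drawn here, read from left to right, is a [1,5]-sigmatropic hydrogen shift. H5-C5 breaks and H5-C6 forms; C5-C2 and C3-C4 each rise to a double bond, while C2-C3 and C4-C6 each drop to a single bond.

The forecaster reasoned that the barrier would come from a carbon-hydrogen bond partly broken at the saddle point while the pi system had only partly reorganised. The forecaster thought that the chlorine and the trifluoromethyl group would take no direct part in bond making or breaking and would mainly tune the pi system. The trifluoromethyl group was expected to destabilise the transition state slightly, so the barrier should stay near that of the unsubstituted skeleton or a touch above it. For the energy of the step, the forecaster reasoned that substitution on the double bonds would total the same on both sides. It assumed that conjugation would be retained in both. The tetrasubstituted alkene in the product was expected to gain a little stabilisation, and the forecaster judged that its neighbouring substituents would eat into that gain. The step should therefore end nearly thermoneutral, very slightly downhill.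

What follows is electronic energy at ωB97M-V/def2-TZVP on geometries from B3LYP-D3(BJ)/def2-SVP in the gas phase, with each barrier counted from the reactant at its lowest located minimum, wherever nothing else is named. For this shift, the calculation gives a barrier that comes to 39.8 kcal/mol in electronic energy above the reactant at its lowest located minimum at ωB97M-V/def2-TZVP//B3LYP-D3(BJ)/def2-SVP in the gas phase. On the height of the climb, the blind forecast of 36.0 kcal/mol for the barrier in electronic energy above the reactant at its lowest located minimum at ωB97M-V/def2-TZVP//B3LYP-D3(BJ)/def2-SVP in the gas phase was 3.8 kcal/mol too low. Another starting point gives the same saddle point a barrier that comes to 39.5 kcal/mol in electronic energy above the minimum at the reactant end of the path at ωB97M-V/def2-TZVP//B3LYP-D3(BJ)/def2-SVP in the gas phase.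

The choice of level comes next, and with the saddle point and the minima on both sides kept as optimised at B3LYP-D3(BJ)/def2-SVP, the barrier in electronic energy above the reactant at its lowest located minimum in the gas phase comes to 35.1 kcal/mol at B3LYP-D3(BJ)/def2-SVP, 37.6 kcal/mol at B3LYP/6-31G(d), 33.2 kcal/mol at PBE0-D3(BJ)/def2-SVP, 39.5 kcal/mol at ωB97X-D/def2-TZVP and 39.8 kcal/mol at ωB97M-V/def2-TZVP. In electronic energy in the gas phase, the change from B3LYP-D3(BJ)/def2-SVP to B3LYP/6-31G(d)//B3LYP-D3(BJ)/def2-SVP raises the barrier, counted from the reactant at its lowest located minimum, by 2.5 kcal/mol. In electronic energy in the gas phase, the change from B3LYP-D3(BJ)/def2-SVP to PBE0-D3(BJ)/def2-SVP//B3LYP-D3(BJ)/def2-SVP lowers the barrier, counted from the reactant at its lowest located minimum, by 1.9 kcal/mol. In electronic energy in the gas phase, the change from B3LYP-D3(BJ)/def2-SVP to ωB97X-D/def2-TZVP//B3LYP-D3(BJ)/def2-SVP raises the barrier, counted from the reactant at its lowest located minimum, by 4.4 kcal/mol.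

The step has a reaction energy of 1.9 kcal/mol in electronic energy between the minima at the two ends of the path at B3LYP-D3(BJ)/def2-SVP in the gas phase. It has a reaction energy of 1.9 kcal/mol in electronic energy between the minima at the two ends of the path at ωB97M-V/def2-TZVP//B3LYP-D3(BJ)/def2-SVP in the gas phase. It also has a reaction energy of 0.9 kcal/mol in electronic energy between the reactant and the product, each at its lowest located minimum at ωB97M-V/def2-TZVP//B3LYP-D3(BJ)/def2-SVP in the gas phase. The blind forecast of -2.0 kcal/mol for the reaction energy in electronic energy between the reactant and the product, each at its lowest located minimum at ωB97M-V/def2-TZVP//B3LYP-D3(BJ)/def2-SVP in the gas phase was 2.9 kcal/mol too low.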